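Student: How high is the barrier of this step, and how far does that number differ from level to level?

Tutor: The ring of atoms in which the bonds change can be read from the reaction as drawn, `N#C/[CH:7]=[CH:5]/[CH:9]=[CH2:3].CC[C:4]#[C:8]C(=O)OC>>CC[C:4]1=[C:8](C(=O)OC)[CH2:3][CH:9]=[CH:5][C@H:7]1C#N`. Walk round it. C3, C9, C5 and C7 are the carbon chain of `[CH2:3]=[CH:9]/[CH:5]=[CH:7]/C#N`, with the cyano group on C7. C4 and C8 are the alkyne carbons of `CC[C:4]#[C:8]C(=O)OC`, with the ethyl group on C4 and the ester group on C8. At the saddle point these reacting atoms form a ring of six atoms. Two bonds form, C3-C8 and C7-C4. In the same step C9-C5 rises to a double bond, C3-C9 drops to a single bond, and C5-C7 drops to a single bond. C8-C4 is drawn triple on the left and double on the right.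

As drawn, from left to right, this step is a Diels-Alder reaction with an alkyne as the dienophile. Turning an acyl group about its bond to the alkyne carbon can give more than one saddle point, and only one of them is given here, so its barrier is not shown to be the lowest; in a check of twelve reactions of ester and ketone alkynes (b3lyp-d3bj with def2-svp, three starts each, one group turned) two or three were found, the next about as high as the lowest on ten.

Two questions are open now. How high does the saddle point stand above the separated molecules? And how far does that number differ from one level to another?

The saddle point and the minima on both sides were optimised at B3LYP-D3(BJ)/def2-SVP, and every other level here is a single point on those geometries. The level is B3LYP-D3(BJ)/def2-SVP in the gas phase, the energies are given in electronic energy and a barrier is counted from the separated molecules, unless something else is named. The geometry's own level gives a barrier of 14.3 kcal/mol at B3LYP-D3(BJ)/def2-SVP in the gas phase, in electronic energy, above the separated molecules. For the whole step, the calculation has a -60.7 kcal/mol reaction energy at B3LYP-D3(BJ)/def2-SVP in the gas phase, in electronic energy, between the separate, relaxed molecules of the two sides.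

Keep the basis set and turn to B3LYP/def2-SVP. This single point yields a barrier of 24.9 kcal/mol at B3LYP/def2-SVP//B3LYP-D3(BJ)/def2-SVP in the gas phase, in electronic energy, above the separated molecules. The whole step now carries a -49.6 kcal/mol reaction energy at B3LYP/def2-SVP//B3LYP-D3(BJ)/def2-SVP in the gas phase, in electronic energy, between the separate, relaxed molecules of the two sides. How large is the shift in the barrier? From B3LYP-D3(BJ)/def2-SVP to B3LYP/def2-SVP//B3LYP-D3(BJ)/def2-SVP the barrier, counted from the separated molecules, rises by 10.6 kcal/mol; both barriers are in electronic energy in the gas phase.

The basis set changes as well in the third level, ωB97M-V/def2-TZVP. Here the saddle point stands at a barrier of 20.1 kcal/mol at ωB97M-V/def2-TZVP//B3LYP-D3(BJ)/def2-SVP in the gas phase, in electronic energy, above the separated molecules. The step from one side to the other comes out as a -60.6 kcal/mol reaction energy at ωB97M-V/def2-TZVP//B3LYP-D3(BJ)/def2-SVP in the gas phase, in electronic energy, between the separate, relaxed molecules of the two sides. And the shift for this level? From B3LYP-D3(BJ)/def2-SVP to ωB97M-V/def2-TZVP//B3LYP-D3(BJ)/def2-SVP the barrier, counted from the separated molecules, rises by 5.8 kcal/mol; both barriers are in electronic energy in the gas phase.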